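What happens in this step, `N/[C:7](=[NH+:5]/[CH2-:1])[C@@H:9](N)[CH3:4]>>N/[C:7]([NH:5][CH2:1][CH3:4])=[CH:9]\N`, and how high is the climb?

Start with the groups as drawn. C1 is a methylene end with a formal negative charge, bonded to N5, which carries a formal positive charge and a hydrogen. N5 is doubly bonded to C7, and C7 bears an amino group. Next to C7 stands C9, a saturated carbon with an amino group, a hydrogen and the methyl carbon C4. In the product C4 sits on C1, so C1-C4 forms and C4-C9 breaks. In the same step C7-C9 rises to a double bond and N5-C7 drops to a single bond. At the transition state the reacting atoms C1, N5, C7, C9 and C4 form a ring of five atoms.

What would one predict from the drawing alone? The forecaster reasoned that a methyl group bonded partly to two centres could not use its back lobe for one partner and its front lobe for the other, which is mistaken as a general rule: a methyl does just that in backside substitution, though a ring this small makes it hard. It reasoned that the push from the anionic C1 and the pull from the cationic nitrogen would ease that cost but would not remove it. The forecaster concluded that this cost would stay in the barrier despite the energy released by the step. The forecaster pictured C4-C9 as stretched and C1-C4 as still long at the transition state. It expected the breaking bond to be further along in bond order than the forming bond.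

Now the geometry. The methyl group starts out with C4-C9 at 1.55 Å at the reactant end of the path, and it ends with C1-C4 at 1.53 Å at the product end of the path. The optimised structure between them has 2.42 Å for C1-C4 and 2.21 Å for C4-C9 at the transition state. On the forming bond, the forecast of 2.40 Å for C1-C4 came out 0.02 Å too short, which counts as a hit. The forecast of 2.02 Å for C4-C9 came out 0.19 Å too short.

How far has each bond come? Here bond orders are Wiberg bond orders in the IAO basis and charges are IAO charges, at B3LYP-D3(BJ)/def2-SVP. C1-C4 has covered 38% of the way to its product bond order at the transition state, and C4-C9 has covered 55% of the way to its product bond order. The two forming and breaking bonds have made 47% of their change in bond order on average, and the saddle point is central. The three remaining ring bonds carry C1-N5 with a bond order of 1.27 at the transition state, C7-C9 with a bond order of 1.32 and N5-C7 with a bond order of 1.21. The blind forecast that C4-C9 would be further along than C1-C4 at the transition state has the numbers leaning in its favour: they put C4-C9 ahead, though not by enough on every measure for a firm call. Over the whole path, along the path the bonds change in one stage, with a synchronicity of 0.81 at the transition state.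

What do the two carbons of the new bond do in charge? The path runs from -0.42 e on C1 at the reactant end of the path to -0.29 e on C1 at the transition state. The methyl carbon runs from -0.40 e on C4 at the reactant end of the path to -0.50 e on C4 at the transition state.

That leaves the climb itself. Throughout, energies are given in electronic energy at ωB97M-V/def2-TZVP//B3LYP-D3(BJ)/def2-SVP in the gas phase, unless something else is named, and a barrier is counted from the minimum at the reactant end of the path. For this step the calculation gives a barrier in electronic energy above the minimum at the reactant end of the path at ωB97M-V/def2-TZVP//B3LYP-D3(BJ)/def2-SVP in the gas phase that comes to 42.3 kcal/mol. The blind forecast of 40.0 kcal/mol for the barrier in electronic energy above the minimum at the reactant end of the path at ωB97M-V/def2-TZVP//B3LYP-D3(BJ)/def2-SVP in the gas phase came out 2.3 kcal/mol too low. The step ends with a reaction energy of -37.8 kcal/mol in electronic energy between the minima at the two ends of the path at ωB97M-V/def2-TZVP//B3LYP-D3(BJ)/def2-SVP in the gas phase.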